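Student: Which atoms react when this pyrone meets this alkyne, and how high is the barrier?

Tutor: Start with the groups on and beside the reacting atoms, as drawn in `CO[c:9]1[cH:7][cH:4]oc(=O)[cH:1]1.C[C:3]#[C:6]C=O>>CO[C:9]1=[CH:7][C@H:4]2OC(=O)[C@@H:1]1[C:3](C)=[C:6]2C=O`. The step drawn here, read from left to right, is a Diels-Alder reaction of a 2-pyrone with an alkyne.

Begin with the pyrone, `CO[c:9]1[cH:7][cH:4]oc(=O)[cH:1]1`. It is a six-membered ring of five carbons and one oxygen, with a carbonyl group on the carbon next to that ring oxygen. C1 bears one hydrogen and stands between the carbonyl carbon and C9. C9 carries the methoxy group and is joined to C7, which bears one hydrogen. C4 also bears one hydrogen, and it is bonded directly to the ring oxygen. Written with localised bonds, C1-C9 and C7-C4 are double and C9-C7 is single.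

The alkyne, `C[C:3]#[C:6]C=O`, is a chain of four carbons. Its triple bond joins C3 and C6. C3 carries a methyl group, and C6 carries a formyl group.

Two bonds form. The new bond C1-C3 joins the pyrone carbon beside the carbonyl carbon to the alkyne carbon with the methyl group. The new bond C4-C6 joins the pyrone carbon beside the ring oxygen to the alkyne carbon with the formyl group. In the same step, C1-C9 drops to a single bond, C7-C4 drops to a single bond, and C9-C7 rises to a double bond. C3-C6 drops to a double bond.

The product, `CO[C:9]1=[CH:7][C@H:4]2OC(=O)[C@@H:1]1[C:3](C)=[C:6]2C=O`, is bicyclic. A new six-membered ring of carbons closes through C1, C9, C7, C4, C6 and C3, and the ester unit of the pyrone remains as a bridge between C1 and C4, each of which now bears three ring bonds and one hydrogen.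

In this class two molecules meet at the saddle point; level, geometries and harmonic frequencies: B3LYP-D3(BJ)/def2-SVP; ideal gases, 298.15 K, 1 atm each; barriers count from the separated molecules. Added here are the changes in zero-point energy and thermal enthalpy and the entropy term, which is minus the temperature times the change in entropy. 19.2 kcal/mol in electronic energy, 33.7 kcal/mol in free energy: a correction of +14.5 kcal/mol. Two molecules become one unit at the saddle point, so free motion turns into vibration: the entropy term alone comes to +14.1 kcal/mol. 157 reactions counted for the class: a median correction of +13.5 kcal/mol, four in five between +12.4 kcal/mol and +14.8 kcal/mol; here it lies inside that range. Among these reactions a correction of +13.5 kcal/mol brought the electronic barrier to the one in free energy, within a margin of 1.3 kcal/mol, in at least four cases in five. Here: 19.2 kcal/mol plus 13.5 kcal/mol makes 32.7 kcal/mol, against 33.7 kcal/mol computed: 1.0 kcal/mol apart, inside the margin.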